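Draw the two dienes and the groups are easy to place. The diene `[CH2:5]=[CH:9]/[CH:8]=[CH:1]/C` carries a methyl group on C1, and the diene `[CH2:5]=[CH:9]/[CH:8]=[CH:1]/OC` carries a methoxy group on that same carbon. The rest of each diene, C8, C9 and the methylene end C5, is unchanged. Both meet one partner, `[CH2:2]=[C:6]1CC(=O)OC1=O`, a ring of five atoms with two carbonyl groups and one ring oxygen. Its ring carbon C6 holds the exocyclic methylene C2 and stands next to one of the carbonyl groups. C5-C2 forms at one end of the diene, C1-C6 forms at the other, and C9-C8 rises to a double bond, while C5-C9, C8-C1 and C2-C6 drop to single bonds. The changed group sits directly on an atom that gains a bond.

From the structures, the forecaster reasoned that the oxygen lone pair of the methoxy group would conjugate directly with the diene. It reasoned that this would lift the occupied frontier orbital of the diene by more than a methyl group would. The forecaster expected the narrower gap to the empty orbital of the partner to give the methoxy member the lower barrier. The forecaster guessed the size of the difference between the two barriers as well.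

For the energies from here on, the level is ωB97M-V/def2-TZVP//B3LYP-D3(BJ)/def2-SVP in the gas phase and the energies are given in electronic energy, unless something else is named; a barrier is counted from the separated molecules. The blind forecast that the methoxy member would have the lower barrier holds: the barrier in electronic energy above the separated molecules at ωB97M-V/def2-TZVP//B3LYP-D3(BJ)/def2-SVP in the gas phase for the methyl member, 15.0 kcal/mol, is higher than that for the methoxy member, 11.8 kcal/mol. On the size of that difference, the blind forecast of 3.0 kcal/mol for the gap by which the methoxy member would lie below the other, both barriers taken in electronic energy above the separated molecules at ωB97M-V/def2-TZVP//B3LYP-D3(BJ)/def2-SVP in the gas phase, came out 0.2 kcal/mol too small, which counts as a hit. In the calculation, the barrier in electronic energy above the separated molecules at ωB97M-V/def2-TZVP//B3LYP-D3(BJ)/def2-SVP in the gas phase of the methoxy member lies 3.2 kcal/mol below that of the methyl member.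

Now to the two transition states. For what comes next on the progress of each bond, bond orders are Wiberg bond orders in the IAO basis, at B3LYP-D3(BJ)/def2-SVP. The changed group stands on C1. The bond to ask about is C1-C6, which closes at that carbon. C1-C6 at the transition state of the methoxy member, 2.67 Å, is longer than that bond at the transition state of the methyl member, 2.62 Å. The other new bond is C5-C2, at the methylene end of the diene. The two members are about the same in the C5-C2 distance and the mean share of their change in bond order that the two forming bonds have made, all at the transition state.

Taking each structure on its own, the calculation has 2.04 Å for C5-C2 and 2.62 Å for C1-C6 at the transition state of the methyl member, and at the transition state of the methyl member, C1-C6 is less advanced than C5-C2. The optimised structure of the other diene has 2.03 Å for C5-C2 and 2.67 Å for C1-C6 at the transition state of the methoxy member, and at the transition state of the methoxy member, C5-C2 is further along than C1-C6. As to the place on the path, the transition state is early in both members. How evenly do the two new bonds come in? The synchronicity at the transition state of the methyl member, 0.61, is larger than that at the transition state of the methoxy member, 0.50.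

Each reaction ends with C6 shared between the new ring of six atoms and the old ring of five. For that end point, the reaction energy in electronic energy between the separate, relaxed molecules of the two sides at ωB97M-V/def2-TZVP//B3LYP-D3(BJ)/def2-SVP in the gas phase for the methoxy member, -42.4 kcal/mol, is higher than that for the methyl member, -44.9 kcal/mol. Finally, the barrier in electronic energy above the separated molecules at B3LYP-D3(BJ)/def2-SVP in the gas phase for the methoxy member, 3.5 kcal/mol, is lower than that for the methyl member, 7.6 kcal/mol.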